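I take the reaction as drawn: `Fc1ccc(cc1)/[N:3]=[CH:6]/c1c(ccc(c1)F)OCc1cn(CC)nn1.C/[CH:8]=[CH:11]/[N:4]1CCC[C@H]1[C:1](=O)[OH:10]>>c1(OCc2cn(CC)nn2)c(cc(F)cc1)[C@@H:6]([C@@H:8](C)/[CH:11]=[N+:4]1/CCC[C@H]1[C:1]([O-:10])=O)[NH:3]c1ccc(cc1)F`. I start with the neighbours. C6 is the imine carbon. It carries an aryl ring with a fluorine and an ether arm that ends in a triazole. N3 carries a fluorophenyl ring. On the other partner, C8 carries a methyl group and is double-bonded to C11. C11 sits on N4, the nitrogen of a five-membered ring. The ring carbon next to N4 carries the acid group, with C1 as its carbon and H10 on O10.

The step is an addition of a proline enamine to an imine.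

Now I list the changes. C6-C8 forms. N3-H10 forms. H10-O10 breaks. C6-N3 falls to a single bond. C11-C8 becomes single. N4-C11 becomes double. The product has a positive charge on N4 and a negative charge on O10. I commit to that list.

What does the saddle point look like? How far apart are C6 and C8 there? Where does H10 sit? The transition state has lengths of 2.20 Å for C6-C8 and 1.04 Å for N3-H10 and 1.71 Å for H10-O10 in the transition structure. For comparison, I take the reactant, with H10-O10 at 0.98 Å at the reactant end of the path. In the product I find N3-H10 at 1.02 Å in the path's last minimum and a C6-C8 distance of 1.57 Å at the path's end.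

Wiberg bond orders were computed with GFN2-xTB.

How far has each of the three bonds changed? I read a C6-C8 bond order of 0.34 at the saddle and an N3-H10 bond order of 0.82. The bond to oxygen comes next, with an H10-O10 bond order of 0.07. What about the carbon-nitrogen bond of the imine? I find a C6-N3 bond order of 1.34. And the enamine unit? I see a C11-C8 bond order of 1.39 and an N4-C11 bond order of 1.41. The acid group remains. For its carbon-oxygen bond I read an O10-C1 bond order of 1.44.

Now I turn to energies: gas-phase electronic energy is meant, counted from the separated molecules, unless said otherwise.

Both geometries and energies come from OrbMol v2, a neural network potential.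

How high is the saddle point? I get a barrier of 3.3 kcal/mol. Where does the step finish? I find a reaction energy of -16.9 kcal/mol between the separate, relaxed molecules of both sides. The barrier comes from a single initial conformer. The potential approximates ωB97M-V with def2-TZVPD. To match DFT on steps of this kind, the energy of the saddle point was lowered by three tenths of a kcal/mol.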